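Start with the drawing and with what sits on the reacting atoms: `COC(=O)[N-:1][N+:2](C)=[CH2:7].Br[C:3]#[CH:4]>>COC(=O)[N:1]1[N:2](C)[CH2:7][CH:4]=[C:3]1Br`. As drawn, from left to right, this step is a 1,3-dipolar cycloaddition of an azomethine imine to an alkyne. What do you have on the left? The first molecule is an open chain of two nitrogens and one carbon, neutral overall, with a formal negative charge on N1 and a formal positive charge on N2. N1 carries a methyl ester group through its carbonyl carbon. N2 carries a methyl group and is double-bonded to C7, a methylene end. The second molecule is a terminal alkyne: bromine sits on C3, hydrogen on C4, and C3 and C4 share the triple bond. And on the right? One molecule, a five-membered ring of two nitrogens and three carbons, with no formal charges left. Which bonds are new? Two: C7-C4 forms between the methylene end and the hydrogen-bearing alkyne carbon, and N1-C3 forms between the ester-bearing nitrogen and the bromine-bearing carbon. And what is gone? No bond breaks. As drawn, C7-N2 drops to a single bond, and the triple bond C4-C3 becomes a double bond. Each reaction energy is the difference between the separate, relaxed molecules of the two sides: what the product side has, less what the reactant side has; everything here is at B3LYP-D3(BJ)/def2-SVP in the gas phase, the geometries and harmonic frequencies too; in this class two molecules become one; each species counts as an ideal gas at 1 atm, 298.15 K. In electronic energy the reaction energy is -65.0 kcal/mol, in free energy -49.4 kcal/mol: this step's correction comes to +15.6 kcal/mol. Two molecules end as one, so free motion has turned into vibration: the entropy term alone comes to +12.9 kcal/mol; beside the entropy term stands +2.7 kcal/mol of zero-point energy and thermal enthalpy. Over 22,021 computed steps of every class in which two molecules become one (up to 28 non-hydrogen atoms), the corrections centre on a median of +18.1 kcal/mol, with four in five between +16.1 kcal/mol and +19.7 kcal/mol; for a similar step of a class not counted here: add 18.1 kcal/mol to its electronic reaction energy; margin 2.0 kcal/mol. The margin is too narrow for some kinds of joining, though, whose correction is only about 15 kcal/mol. Narrowed to this class (137 counted steps) the median correction is +18.1 kcal/mol and four in five fall between +16.6 kcal/mol and +19.4 kcal/mol; the step told here stands under that range. The class's rule gives a further step's reaction energy in free energy as its electronic reaction energy plus 18.1 kcal/mol, give or take 1.5 kcal/mol, as far as that range reaches from the median; the two margins come from how far the corrections scatter; the error of the level itself is in neither. For this step the count of molecules alone leads to -46.9 kcal/mol, the calculation to -49.4 kcal/mol: a gap of 2.5 kcal/mol, outside the count's margin of 2.0 kcal/mol. The class's rule on this step: -65.0 kcal/mol plus 18.1 kcal/mol gives -46.9 kcal/mol, 2.5 kcal/mol from the computed -49.4 kcal/mol, outside the class's margin of 1.5 kcal/mol; on this step neither rule is the closer.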